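A: Here is what the forecaster saw: `[H]/N=[C:5](/C)[N@H+:3]([O-:4])[CH:2](C)[CH3:7]>>[H]/N=[CH:5]/C.C[C:2](=[CH2:7])[NH:3][OH:4]`. The forecaster thought of an internal fragmentation in which two hydrogens would move at once.

B: Read the drawing with me. What sits on N3?

A: N3 bears a formal positive charge and carries one hydrogen, the oxide oxygen O4 with its formal negative charge, the isopropyl carbon C2 and the carbon C5. C5 carries a methyl group and a double bond to an imino nitrogen. C2 carries H2, a methyl group and the methyl carbon C7, and C7 carries H7.

B: And what has to change?

A: H2 passes from C2 to C5, and H7 passes from C7 to O4. C5-H2 and O4-H7 form. N3-C5, C2-H2 and C7-H7 break. C2-C7 rises to a double bond. A neutral imine leaves, and the other fragment has N3 on a carbon-carbon double bond with a hydroxyl group on N3.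

B: How did the forecaster estimate the cost of that?

A: The forecaster reasoned that so many bonds changing in one event would be geometrically demanding. It argued that two hydrogens in flight and a stretched N3-C5 would have to share one transition state.

B: Anything in its favour?

A: The oxide oxygen should act as a strong internal base toward the methyl hydrogen. The forecaster judged that the positive nitrogen would make N3-C5 willing to break.

B: And against it?

A: The forecaster expected the shift of H2 to lag and to raise the cost, on the mistaken premise that C5 would be a poor acceptor of hydrogen once the nitrogen departs; that departure would in fact leave C5 short of a bond and ready to accept hydrogen. It reasoned that the charge-separated oxide group would stabilise the reactant.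

B: And the geometry?

A: The forecaster reasoned that the cleavage of N3-C5 would have to be well advanced before C5 could accept the hydrogen. It expected a clearly stretched N3-C5 and a C2-H2 that would be lengthened but unbroken. The forecaster concluded that the transition state would sit centrally between the two ends of the path.

B: Then to the calculation. How high is the step?

A: Barriers are counted from the minimum at the reactant end of the path; unless something else is named they are given in electronic energy, in the gas phase, at ωB97M-V/def2-TZVP//B3LYP-D3(BJ)/def2-SVP. The calculation gives a 92.5 kcal/mol barrier in electronic energy above the minimum at the reactant end of the path at ωB97M-V/def2-TZVP//B3LYP-D3(BJ)/def2-SVP in the gas phase. The blind forecast of 45.0 kcal/mol for the barrier in electronic energy above the minimum at the reactant end of the path at ωB97M-V/def2-TZVP//B3LYP-D3(BJ)/def2-SVP in the gas phase was 47.5 kcal/mol too low.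

B: And the balance of the step as a whole?

A: The step carries a reaction energy of 7.2 kcal/mol in electronic energy between the minima at the two ends of the path at ωB97M-V/def2-TZVP//B3LYP-D3(BJ)/def2-SVP in the gas phase.

B: Now N3-C5.

A: The optimised structures have an N3-C5 distance of 1.56 Å at the reactant end of the path and an N3-C5 distance of 1.69 Å at the transition state. The forecast of 1.95 Å for N3-C5 was 0.26 Å too long.

B: The bond that H2 leaves?

A: Here the calculation has a C2-H2 distance of 1.10 Å at the reactant end of the path and a C2-H2 distance of 1.50 Å at the transition state. The forecast of 1.35 Å for C2-H2 was 0.15 Å too short.

B: Where does H2 land, and what of H7?

A: H2 has a C5-H2 distance of 1.45 Å and a C5-H2 distance of 1.11 Å at the product end of the path. On the carbon side H7 has a C7-H7 distance of 1.10 Å at the reactant end of the path and a C7-H7 distance of 1.99 Å at the transition state. On the oxygen side come an O4-H7 distance of 1.00 Å and an O4-H7 distance of 0.98 Å at the product end of the path. C7-H7 at the transition state, 1.99 Å, is longer than C2-H2, 1.50 Å.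

B: What about the charges on the atoms that trade hydrogens?

A: The charges are IAO charges and the bond orders are of Wiberg's kind, in the IAO basis, at B3LYP-D3(BJ)/def2-SVP. The oxygen has O4 with a charge of -0.65 e at the reactant end of the path and O4 with a charge of -0.43 e at the transition state. The calculation assigns H7 with a charge of 0.16 e at the reactant end of the path and H7 with a charge of 0.35 e at the transition state. For the other migrating hydrogen it assigns H2 with a charge of 0.11 e at the reactant end of the path and H2 with a charge of -0.01 e at the transition state.

B: And the bond orders?

A: The bond order of N3-C5 at the transition state, 0.62, is larger than that of C2-H2, 0.38. The bond order of C5-H2 at the transition state, 0.41, is smaller than that of O4-H7, 0.75. The carbon skeleton shows C2-C7 with a bond order of 1.50 at the transition state.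

B: How far has each bond come?

A: C7-H7 has made 93% of its change in bond order, and O4-H7 has made 89% of its change in bond order. C2-H2 has made 60% of its change in bond order, and C5-H2 has made 44% of its change in bond order. N3-C5 has made 23% of its change in bond order. The step has a synchronicity of 0.76 at the transition state.

B: And along the path?

A: Along the path the bonds change in one stage. Along the path C7-H7 and O4-H7 change together, and along the path C2-H2 and C5-H2 change together.

B: And the whole set of bonds?

A: On average the several forming and breaking bonds stand at 62% of their change in bond order at the transition state. The blind forecast that the transition state would be central does not hold: the saddle point is late.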